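`N#CC[N:2]=[N+:6]=[N-:8].N#C[CH:9]=[CH2:7]`

Notes to self on the azide plus alkene cycloaddition, starting with the ring of five reacting atoms: N2, N6, N8, C7, C9. Three of them come from `N#CC[N:2]=[N+:6]=[N-:8]`, where N2 carries the cyanomethyl group, N6 is the central nitrogen with the formal positive charge, and N8 is the terminal nitrogen with the formal negative charge. The other two come from `N#C[CH:9]=[CH2:7]`, where C9 bears the cyano group and C7 is the methylene end. The product is `N#CC[N:2]1[N:6]=[N:8][CH2:7][C@H:9]1C#N`.

Reading the drawn structures: two bonds form. N2-C9 forms, linking the substituted nitrogen to the substituted carbon. N8-C7 forms, linking the terminal nitrogen to the methylene end. C9-C7 drops to a single bond. N2-N6 drops to a single bond as well. N6 and N8 stay doubly bonded in the drawing, and the formal charges vanish. C9 ends up as a stereocentre in a five-membered ring that holds three nitrogens in a row.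

Questions to carry along. Does the path have one stage, or is there a stop on the way? Where does the transition state lie in the stretch in which the bonds change? How long are the two new bonds there, and what are their bond orders? How high is the barrier?

Conventions, so I can read this again in a year: the bond orders are of Wiberg's kind, in the IAO basis and the charges are IAO charges. For energies, barriers are counted from the complex of the two partners; unless something else is named they are given in electronic energy, in the gas phase, at B3LYP-D3(BJ)/def2-SVP.

On the number of stages, the path has a single stage. For the location of the top, the transition state lies at 48% of the stretch of the path in which the bonds change, and judged by how far the bond changes have come, the transition state is early.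

Now the saddle point itself. The things to look at are the two contacts N2-C9 and N8-C7, each with its length and bond order, next to the energy. In the computed path, at 48% of the stretch of the path in which the bonds change the electronic energy at B3LYP-D3(BJ)/def2-SVP in the gas phase is 21.2 kcal/mol above the complex of the two partners, with N2-C9 at 2.17 Å (bond order 0.31), N8-C7 at 2.01 Å (0.44).

That energy is the climb of the path: the calculation finds a 21.2 kcal/mol barrier in electronic energy above the complex of the two partners at B3LYP-D3(BJ)/def2-SVP in the gas phase. A single point on the same geometry yields a 25.3 kcal/mol barrier in electronic energy above the complex of the two partners at ωB97M-V/def2-TZVP//B3LYP-D3(BJ)/def2-SVP in the gas phase.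

When does each new bond reach its midpoint? For the bond at the substituted carbon, N2-C9 is half changed at 63% of the stretch of the path in which the bonds change. For the bond at the methylene end, N8-C7 is half changed at 52% of that stretch.

Next, a point on the product side of the top. Same two contacts to inspect, same pair of values for each, and the energy again relative to the complex. Here at 75% of the stretch of the path in which the bonds change the electronic energy at B3LYP-D3(BJ)/def2-SVP in the gas phase is 10.9 kcal/mol above the complex of the two partners, with N2-C9 at 1.91 Å (bond order 0.63), N8-C7 at 1.67 Å (0.82).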